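A single ring atom is changed between the two aldehydes: `O=CCc1ccco1` carries a 2-furyl group on its methylene carbon, and `O=CCc1ncco1` carries an oxazol-2-yl group, with a ring nitrogen standing where the 2-furyl ring has a carbon next to the point of attachment. The second reactant, `C=C/C=C/C(C)=O`, is the same in both reactions. The reaction of the 2-furyl member, `CC(=O)/[CH:4]=[CH:1]/[CH:3]=[CH2:7].c1coc(C[CH:5]=[O:9])c1>>CC(=O)[C@H:4]1[CH:1]=[CH:3][CH2:7][C@H:5](Cc2ccco2)[O:9]1`, joins C7 to C5 and C4 to O9, and two bonds form. In the same step C5-O9 drops to a single bond, C3-C1 rises to a double bond, and C7-C3 and C1-C4 drop to single bonds.

The changed atom gains and loses no bond and is bonded to no reacting atom: between it and C5 stand the ring carbon of attachment and the methylene carbon. What does this one atom do to the barrier? Does it reach the new bond at C5, or the one at O9? And what happens to the energy of the whole step?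

Here the level is ωB97M-V/def2-TZVP//B3LYP-D3(BJ)/def2-SVP in the gas phase, energies are told in electronic energy and a barrier is measured from the separated molecules, save where something else is named. In the calculation, from the 2-furyl member to the oxazol-2-yl member the barrier in electronic energy above the separated molecules at ωB97M-V/def2-TZVP//B3LYP-D3(BJ)/def2-SVP in the gas phase goes down by 1.5 kcal/mol, from 24.2 kcal/mol to 22.7 kcal/mol.

At each member's transition state the reacting atoms form a ring of six atoms, exo, with the acetyl carbonyl group s-cis to the reacting C1-C4 double bond. C5 carries the methylene carbon, and the question goes to C7-C5, then to C4-O9: how long is each, and how far has each come? The bond orders are of Wiberg's kind, in the IAO basis, at B3LYP-D3(BJ)/def2-SVP. In the optimised structures, the two members are about the same in the C7-C5 distance, the C4-O9 distance, the mean share of their change in bond order that the two forming bonds have made and the synchronicity, all at the transition state. Within one member the two new bonds can also be set against each other: at the transition state of the oxazol-2-yl member, C4-O9 is less advanced than C7-C5.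

Where on the path does the saddle point stand? The transition state is central in both members. At the end of the step, the reaction energy in electronic energy between the separate, relaxed molecules of the two sides at ωB97M-V/def2-TZVP//B3LYP-D3(BJ)/def2-SVP in the gas phase for the 2-furyl member, -26.5 kcal/mol, is higher than that for the oxazol-2-yl member, -27.6 kcal/mol. The two barriers can also be read at the level of the optimised geometries: the barrier in electronic energy above the separated molecules at B3LYP-D3(BJ)/def2-SVP in the gas phase for the oxazol-2-yl member, 16.2 kcal/mol, is lower than that for the 2-furyl member, 18.2 kcal/mol.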